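Notes to self on what "the barrier" means for one saddle point. Start with the drawn structures. The diazo compound `CC[C:4](C)=[N+:8]=[N-:5]` carries an ethyl and a methyl group on C4, and C4 is joined to N8, which is joined to the terminal N5. The alkyne `Cl[C:9]#[CH:2]` has chlorine on C9 and a hydrogen on C2. In the product `CC[C@@:4]1(C)[N:8]=[N:5][C:9](Cl)=[CH:2]1` a ring has closed. C4-C2 forms and N5-C9 forms, and the reacting atoms make a ring of five at the transition state.

The forecaster reasoned that the two alkyl groups on C4 make the diazo carbon a good nucleophile. It reasoned that the chlorine polarizes the alkyne and leaves C2 as the electrophilic end, and it expected this pairing to help the climb. Against that, the forecaster thought that pyramidalizing C4 and bending the alkyne would cost something. For the reaction energy the forecaster argued that trading two pi bonds for two sigma bonds should release plenty of energy, and it expected the lost stabilization of the diazo unit to temper that.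

Convention before any number: energies are given in electronic energy at ωB97M-V/def2-TZVP//B3LYP-D3(BJ)/def2-SVP in the gas phase, unless something else is named, and a barrier is counted from the separated molecules. For the saddle point the calculation finds a barrier in electronic energy above the separated molecules at ωB97M-V/def2-TZVP//B3LYP-D3(BJ)/def2-SVP in the gas phase that comes to 10.9 kcal/mol. On the height of the climb, the blind forecast of 11.0 kcal/mol for the barrier in electronic energy above the separated molecules at ωB97M-V/def2-TZVP//B3LYP-D3(BJ)/def2-SVP in the gas phase lies 0.1 kcal/mol over the calculated value and counts as a hit. The product side comes out as a -66.0 kcal/mol reaction energy in electronic energy between the separate, relaxed molecules of the two sides at ωB97M-V/def2-TZVP//B3LYP-D3(BJ)/def2-SVP in the gas phase. The blind forecast of -47.0 kcal/mol for the reaction energy in electronic energy between the separate, relaxed molecules of the two sides at ωB97M-V/def2-TZVP//B3LYP-D3(BJ)/def2-SVP in the gas phase lies 19.0 kcal/mol over the calculated value.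

Now the kinds of energy, one after another. Going from electronic energy to electronic energy with zero-point energy at B3LYP-D3(BJ)/def2-SVP in the gas phase moves the barrier, counted from the separated molecules, by 0.8 kcal/mol, which counts as about the same. Next in line, going from electronic energy to enthalpy at B3LYP-D3(BJ)/def2-SVP in the gas phase moves the barrier, counted from the separated molecules, by 0.1 kcal/mol, which counts as about the same. The free energy is a different matter: going from electronic energy to free energy (harmonic, 1 atm) at B3LYP-D3(BJ)/def2-SVP in the gas phase raises the barrier, counted from the separated molecules, by 12.2 kcal/mol. With the low modes treated separately, going from electronic energy to free energy (low modes after Grimme, 1 atm) at B3LYP-D3(BJ)/def2-SVP in the gas phase raises the barrier, counted from the separated molecules, by 12.3 kcal/mol. The standard state of a free energy for dissolved species is a fixed concentration of each species in place of a fixed gas pressure. With that change, the same saddle point has a barrier in free energy (low modes after Grimme, 1 M) above the separated molecules at ωB97M-V/def2-TZVP//B3LYP-D3(BJ)/def2-SVP in the gas phase that comes to 21.3 kcal/mol.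

Same geometries, other levels: the barrier in electronic energy above the separated molecules in the gas phase, always with the saddle point and the minima on both sides as optimised at B3LYP-D3(BJ)/def2-SVP, comes to 8.3 kcal/mol at B3LYP-D3(BJ)/def2-SVP, 10.0 kcal/mol at B3LYP-D3(BJ)/def2-TZVP, 11.2 kcal/mol at ωB97X-D/def2-SVP, 13.1 kcal/mol at ωB97X-D/def2-TZVP and 10.9 kcal/mol at ωB97M-V/def2-TZVP. Against the geometry's own level, set against B3LYP-D3(BJ)/def2-SVP, B3LYP-D3(BJ)/def2-TZVP//B3LYP-D3(BJ)/def2-SVP raises the barrier, counted from the separated molecules, by 1.7 kcal/mol, both in electronic energy in the gas phase. Changing the functional alone, set against B3LYP-D3(BJ)/def2-SVP, ωB97X-D/def2-SVP//B3LYP-D3(BJ)/def2-SVP raises the barrier, counted from the separated molecules, by 2.9 kcal/mol, both in electronic energy in the gas phase. Changing both, set against B3LYP-D3(BJ)/def2-SVP, ωB97X-D/def2-TZVP//B3LYP-D3(BJ)/def2-SVP raises the barrier, counted from the separated molecules, by 4.8 kcal/mol, both in electronic energy in the gas phase.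

Solvent models come at the end. Going from the gas phase to a conductor-like polarizable continuum model of toluene at B3LYP-D3(BJ)/def2-SVP, in electronic energy, moves the barrier, counted from the separated molecules, by 0.2 kcal/mol, which counts as about the same. With the other toluene model, going from the gas phase to the SMD (solvation model based on density) continuum model of toluene at B3LYP-D3(BJ)/def2-SVP, in electronic energy, moves the barrier, counted from the separated molecules, by 0.4 kcal/mol, which counts as about the same. For acetonitrile, going from the gas phase to a conductor-like polarizable continuum model of acetonitrile at B3LYP-D3(BJ)/def2-SVP, in electronic energy, moves the barrier, counted from the separated molecules, by 0.1 kcal/mol, which counts as about the same. Finally, going from the gas phase to the SMD (solvation model based on density) continuum model of acetonitrile at B3LYP-D3(BJ)/def2-SVP, in electronic energy, moves the barrier, counted from the separated molecules, by 0.9 kcal/mol, which counts as about the same.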